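Two bonds have to be made in `Clc1ccc([C:8]#[N+:4][S-:2])cc1.CS[C:5]#[C:6]C>>CS[c:5]1[c:8](-c2ccc(Cl)cc2)[n:4][s:2][c:6]1C`, C8-C5 and S2-C6. Nothing has to be broken outright: C8-N4 and C5-C6 stay in place, each drawn as a triple bond on the left and as a ring bond on the right. As drawn, from left to right, this step is a 1,3-dipolar cycloaddition of a nitrile sulfide to an alkyne. In `[S-:2][N+:4]#[C:8]c1ccc(Cl)cc1`, C8 carries the chlorophenyl ring, N4 the formal positive charge and S2 the formal negative charge. In `C[C:6]#[C:5]SC`, the methylthio group stands on C5 and the methyl group on C6. The product `CS[c:5]1[c:8](-c2ccc(Cl)cc2)[n:4][s:2][c:6]1C` is drawn with a five-membered ring through S2, N4, C8, C5 and C6, and the chlorophenyl ring, the methylthio group and the methyl group sit on its three carbons in that order, on C8, C5 and C6.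

The saddle point of this step and the minima on both sides were optimised at B3LYP-D3(BJ)/def2-SVP in the gas phase, and every further level named below is a single point on those structures. Two questions are open. How high is the barrier at each level? What reaction energy does each level give for the same pair of sides?

What follows is electronic energy at B3LYP-D3(BJ)/def2-SVP in the gas phase wherever nothing else is named, with each barrier counted from the separated molecules. At the level of the optimisation, the step has a barrier of 7.6 kcal/mol in electronic energy above the separated molecules at B3LYP-D3(BJ)/def2-SVP in the gas phase. Between its two sides the calculation places a -78.6 kcal/mol reaction energy in electronic energy between the separate, relaxed molecules of the two sides at B3LYP-D3(BJ)/def2-SVP in the gas phase.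

The first single point keeps the functional of the optimisation and exchanges the basis set. What barrier belongs to it? This single point yields a barrier of 7.8 kcal/mol in electronic energy above the separated molecules at B3LYP-D3(BJ)/6-31G(d)//B3LYP-D3(BJ)/def2-SVP in the gas phase. For the two sides it yields a -79.1 kcal/mol reaction energy in electronic energy between the separate, relaxed molecules of the two sides at B3LYP-D3(BJ)/6-31G(d)//B3LYP-D3(BJ)/def2-SVP in the gas phase. Going from B3LYP-D3(BJ)/def2-SVP to B3LYP-D3(BJ)/6-31G(d)//B3LYP-D3(BJ)/def2-SVP, in electronic energy in the gas phase, moves the barrier, counted from the separated molecules, by 0.3 kcal/mol, which counts as about the same.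

The second single point keeps that basis set and carries the functional without its dispersion term. Here the step has a barrier of 18.0 kcal/mol in electronic energy above the separated molecules at B3LYP/6-31G(d)//B3LYP-D3(BJ)/def2-SVP in the gas phase, and its two sides are separated by a -67.1 kcal/mol reaction energy in electronic energy between the separate, relaxed molecules of the two sides at B3LYP/6-31G(d)//B3LYP-D3(BJ)/def2-SVP in the gas phase. Going from B3LYP-D3(BJ)/def2-SVP to B3LYP/6-31G(d)//B3LYP-D3(BJ)/def2-SVP, in electronic energy in the gas phase, raises the barrier, counted from the separated molecules, by 10.4 kcal/mol.

The third single point returns to the functional of the optimisation and takes up another basis set. The saddle point now stands at a barrier of 9.9 kcal/mol in electronic energy above the separated molecules at B3LYP-D3(BJ)/def2-TZVP//B3LYP-D3(BJ)/def2-SVP in the gas phase, and the two sides are separated by a -74.8 kcal/mol reaction energy in electronic energy between the separate, relaxed molecules of the two sides at B3LYP-D3(BJ)/def2-TZVP//B3LYP-D3(BJ)/def2-SVP in the gas phase. Going from B3LYP-D3(BJ)/def2-SVP to B3LYP-D3(BJ)/def2-TZVP//B3LYP-D3(BJ)/def2-SVP, in electronic energy in the gas phase, raises the barrier, counted from the separated molecules, by 2.4 kcal/mol.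

Two further single points keep this basis set and each bring in another functional. What do they give for the same structures? The first of them has a barrier of 11.0 kcal/mol in electronic energy above the separated molecules at ωB97M-V/def2-TZVP//B3LYP-D3(BJ)/def2-SVP in the gas phase, along with a -85.0 kcal/mol reaction energy in electronic energy between the separate, relaxed molecules of the two sides at ωB97M-V/def2-TZVP//B3LYP-D3(BJ)/def2-SVP in the gas phase. Going from B3LYP-D3(BJ)/def2-SVP to ωB97M-V/def2-TZVP//B3LYP-D3(BJ)/def2-SVP, in electronic energy in the gas phase, raises the barrier, counted from the separated molecules, by 3.4 kcal/mol. The second has a barrier of 14.6 kcal/mol in electronic energy above the separated molecules at ωB97X-D/def2-TZVP//B3LYP-D3(BJ)/def2-SVP in the gas phase, along with a -81.3 kcal/mol reaction energy in electronic energy between the separate, relaxed molecules of the two sides at ωB97X-D/def2-TZVP//B3LYP-D3(BJ)/def2-SVP in the gas phase. Going from B3LYP-D3(BJ)/def2-SVP to ωB97X-D/def2-TZVP//B3LYP-D3(BJ)/def2-SVP, in electronic energy in the gas phase, raises the barrier, counted from the separated molecules, by 7.0 kcal/mol.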